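`C[C:4]1=[CH:6][CH:8]=[CH:3]C1.FC(F)(F)[CH:9]=[O:5]>>C[C@@:4]12C[C@@H:3]([CH:8]=[CH:6]1)[O:5][C@H:9]2C(F)(F)F`

`COC(=O)[C:4]1=[CH:6][CH:8]=[CH:3]C1.FC(F)(F)[CH:9]=[O:5]>>COC(=O)[C@@:4]12C[C@@H:3]([CH:8]=[CH:6]1)[O:5][C@H:9]2C(F)(F)F`

Each of the two reactions drawn here, read from left to right, is a hetero-Diels-Alder reaction of a diene with a heterodienophile.

The methyl member and the methoxycarbonyl member share the same aldehyde, trifluoroacetaldehyde, whose carbon C9 carries a trifluoromethyl group and a double bond to O5. They also share the same ring skeleton in the other molecule: a cyclopentadiene, a five-membered carbon ring with double bonds at C4=C6 and C8=C3, linked through C6-C8. An unlabelled methylene carbon closes the ring between C3 and C4.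

In both reactions two bonds form. C4-C9 forms, joining one end of the diene to the aldehyde carbon, and C3-O5 forms, joining the other end of the diene to the aldehyde oxygen. The drawing has no bond breaking outright. C9-O5 drops to a single bond, C4-C6 drops to a single bond, C8-C3 drops to a single bond, and C6-C8 rises to a double bond.

The one group that changes is the substituent on C4: a methyl group in the methyl member, a methoxycarbonyl group in the methoxycarbonyl member. It sits directly on a reacting atom, one that gains a bond.

Each product is a bicycle. Its six-membered ring runs through C4, C6, C8, C3, O5 and C9, and the methylene carbon bridges C3 and C4. C4 now has four carbon neighbours, C9 keeps its trifluoromethyl group, and the remaining double bond lies between C6 and C8.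

No lower barrier is named where the two lie within 1.0 kcal/mol; both levels use one set of geometries, optimised at B3LYP-D3(BJ)/def2-SVP; both members' barriers are counted from the separated molecules; every barrier below is an electronic energy in the gas phase.

At B3LYP/def2-SVP, the methyl member has a barrier of 14.1 kcal/mol and the methoxycarbonyl member one of 16.7 kcal/mol: the methyl member has the lower barrier, by 2.6 kcal/mol.

The methyl member comes to a barrier of 6.1 kcal/mol at B3LYP-D3(BJ)/def2-SVP, the methoxycarbonyl member to one of 8.2 kcal/mol: the methyl member has the lower barrier, by 2.1 kcal/mol.

Going from B3LYP/def2-SVP to B3LYP-D3(BJ)/def2-SVP, the barrier of the methyl member moves by -8.0 kcal/mol, that of the methoxycarbonyl member by -8.5 kcal/mol; the gap between the two, counted as the methoxycarbonyl member's barrier less the methyl member's, changes from +2.6 kcal/mol to +2.1 kcal/mol, by 0.5 kcal/mol.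

For the 509 pairs counted in this class, which 516 reactions make up, a gap moves by 0.3 kcal/mol in the median where a barrier moves by 7.2 kcal/mol (sizes alone), and by 0.8 kcal/mol or less in eight pairs of ten; among the 349 pairs with a called gap at B3LYP/def2-SVP the order is the same at B3LYP-D3(BJ)/def2-SVP for 322, the other way round for 2 and too close to call for 25; this pair is one of those counted.

For a further pair of this class, the gap at B3LYP/def2-SVP stands for the gap at B3LYP-D3(BJ)/def2-SVP, give or take 0.8 kcal/mol in eight cases of ten; the barriers themselves move at least twice as far: 7.2 kcal/mol in the median against 0.3 kcal/mol; none of these numbers says how accurate either level is.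

For this pair the gap's move is 0.5 kcal/mol: within the 0.8 kcal/mol that covers eight cases of ten; the pair's order holds: the methyl member has the lower barrier at B3LYP/def2-SVP and at B3LYP-D3(BJ)/def2-SVP.

How often such an estimate holds was counted on some computed cases of the class; for further cases it may hold less often.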